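`C[C:9](=O)[OH:5].C/[CH:7]=[N:1]/N`

The ring of atoms in which the bonds change is a ring of four, C9, N1, C7 and O5, at the saddle point of the step `C[C:9](=O)[OH:5].C/[CH:7]=[N:1]/N>>C[C:9](=O)[N:1](N)[CH:7](C)[OH:5]`. Sorted by what happens to the bonds, this step stands with steps that start from two molecules, from a public data set, recomputed at one level, in which likewise a carbon-nitrogen bond forms, a carbon-oxygen bond forms, a carbon-oxygen bond breaks and a carbon-nitrogen double bond becomes a single bond. Membership goes by the changing bonds and by which of them share an atom, not by what else the molecules bear; the largest member has 10 non-hydrogen atoms. One reactant, `C[C:9](=O)[OH:5]`, is acetic acid. Its carboxyl carbon C9 bears a methyl group, a doubly bonded oxygen and the hydroxyl oxygen O5, and O5 carries one hydrogen. The other reactant, `C/[CH:7]=[N:1]/N`, is the hydrazone of acetaldehyde. Its imine carbon C7 bears a methyl group and one hydrogen and is doubly bonded to N1. N1 carries an amino group, and as drawn the methyl group on C7 and the amino group on N1 lie on opposite sides of the double bond. Two new bonds form between the molecules: C9-N1 forms, joining the carboxyl carbon to the imine nitrogen, and O5-C7 forms, joining the hydroxyl oxygen to the imine carbon. In the same step C9-O5 breaks and C7-N1 drops to a single bond. In the product, `C[C:9](=O)[N:1](N)[CH:7](C)[OH:5]`, C9 bears the methyl group, the doubly bonded oxygen and N1, as the carbonyl carbon of an amide. N1 bears this acetyl group, the amino group and C7. C7 bears O5, the methyl group and one hydrogen, and O5 bears C7 and its hydrogen. The two barriers are taken from the separated molecules; one level serves throughout, B3LYP-D3(BJ)/def2-SVP, for geometries and harmonic frequencies too; free energies are for ideal gases at 1 atm each, 298.15 K; in this class two molecules meet at the saddle point. Zero-point energy, thermal enthalpy and entropy all change on the way up; the first two changes, and minus the temperature times the third, make the electronic barrier a free energy of activation. This step has an electronic barrier of 46.2 kcal/mol; in free energy it stands at 60.6 kcal/mol: a correction of +14.4 kcal/mol. +14.3 kcal/mol is the entropy term by itself: where two molecules moved and turned freely, one unit does so at the saddle point, and the rest has become vibration. 65 of this class's steps give a median correction of +12.3 kcal/mol; their middle four fifths span +10.7 kcal/mol to +14.0 kcal/mol; the step told here lies over that range. To estimate a further step of this class, add 12.3 kcal/mol to its electronic barrier and expect to be within 1.7 kcal/mol, as for at least four in five counted steps. The rule's answer for this step is 58.5 kcal/mol, the calculated barrier 60.6 kcal/mol; they part by 2.1 kcal/mol: outside the margin.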